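`CC(C)[C:6]#[N+:2][O-:9].C[C:7](F)=[CH2:4]`

The question is what replacing the fluoro group on C7 of the alkene by a formyl group does to the barrier of its cycloaddition with `CC(C)[C:6]#[N+:2][O-:9]`, and what differs at the transition state. In the nitrile oxide, C6 carries the isopropyl group and is triply bonded to N2, which bears O9. The alkene has a methylene end, C4, and a substituted end, C7, which carries a methyl group and the varied group: fluoro in `[CH2:4]=[C:7](C)F`, formyl in `[CH2:4]=[C:7](C)C=O`. Two bonds form, C6-C4 and O9-C7, and they close the ring of the product, drawn for the fluoro member as `CC(C)[C:6]1=[N:2][O:9][C@@:7](C)(F)[CH2:4]1`. C4-C7 drops to a single bond, and C6-N2 drops from a triple to a double bond. The varied group sits directly on C7, an atom of the new bond O9-C7.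

From the structures alone, the forecaster reasoned that the fluoro group would not extend conjugation and would raise the alkene's lowest unoccupied orbital somewhat. It reasoned that conjugation of the formyl group with the double bond would lower that orbital and make C4 more electrophilic toward C6. It expected the formyl member to have the lower barrier, and it guessed a figure for the gap. Energies are given in electronic energy at ωB97M-V/def2-TZVP//B3LYP-D3(BJ)/def2-SVP in the gas phase, unless something else is named, and a barrier is counted from the separated molecules. The blind forecast that the formyl member would have the lower barrier holds: the barrier in electronic energy above the separated molecules at ωB97M-V/def2-TZVP//B3LYP-D3(BJ)/def2-SVP in the gas phase for the formyl member, 11.7 kcal/mol, is lower than that for the fluoro member, 14.5 kcal/mol. As for the size of the gap, the blind forecast of 3.0 kcal/mol for the gap by which the formyl member would lie below the other, both barriers taken in electronic energy above the separated molecules at ωB97M-V/def2-TZVP//B3LYP-D3(BJ)/def2-SVP in the gas phase, came out 0.2 kcal/mol too large, which counts as a hit. In the calculation, the barrier in electronic energy above the separated molecules at ωB97M-V/def2-TZVP//B3LYP-D3(BJ)/def2-SVP in the gas phase of the formyl member lies 2.8 kcal/mol below that of the fluoro member. For comparison, the barrier in electronic energy above the separated molecules at B3LYP-D3(BJ)/def2-SVP in the gas phase for the formyl member, 6.1 kcal/mol, is lower than that for the fluoro member, 9.8 kcal/mol.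

Now the two transition states. By bond order is meant the Wiberg bond order in the IAO basis, by charge the IAO charge, at B3LYP-D3(BJ)/def2-SVP. Taking the bond to the varied atom to begin with, O9-C7 at the transition state of the fluoro member, 2.39 Å, is shorter than that bond at the transition state of the formyl member, 2.46 Å. At the methylene end, C6-C4 at the transition state of the fluoro member, 2.21 Å, is longer than that bond at the transition state of the formyl member, 2.16 Å. The transition state is early in both members. Both members end in the ring product, and the reaction energy in electronic energy between the separate, relaxed molecules of the two sides at ωB97M-V/def2-TZVP//B3LYP-D3(BJ)/def2-SVP in the gas phase for the formyl member, -47.0 kcal/mol, is higher than that for the fluoro member, -57.0 kcal/mol.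

The charges on the reacting atoms come next. On the atom that carries the varied group, the charge on C7 at the transition state of the formyl member, -0.01 e, is more negative than that at the transition state of the fluoro member, 0.34 e. Across the forming bond from it, the charge on O9 at the transition state of the formyl member, -0.32 e, is more positive than that at the transition state of the fluoro member, -0.36 e. At the nitrile carbon, the charge on C6 at the transition state of the fluoro member, 0.03 e, and that at the transition state of the formyl member, 0.04 e, are about the same. At the methylene end of the alkene, the charge on C4 at the transition state of the fluoro member, -0.37 e, is more negative than that at the transition state of the formyl member, -0.27 e.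

Does the charge on C4 at the transition state go along with the barrier here?

In this pair the lower barrier in electronic energy above the separated molecules at ωB97M-V/def2-TZVP//B3LYP-D3(BJ)/def2-SVP in the gas phase goes with the less negative charge on C4 at the transition state.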